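`C/[N:6]=[C:1](\c1ccccc1)[O:5][c:8]1ccccc1>>C[N:6]([C:1](c1ccccc1)=[O:5])[c:8]1ccccc1`

`C/[N:6]=[C:1](\c1cc(F)cc(F)c1)[O:5][c:8]1ccccc1>>C[N:6]([C:1](c1cc(F)cc(F)c1)=[O:5])[c:8]1ccccc1`

Each of the two reactions drawn here, read from left to right, is a Chapman rearrangement.

In both reactions the reactant is an imidate: C1 carries O5 and N6, O5 carries an unsubstituted phenyl ring through its ring carbon C8, and N6 carries a methyl group. C1 and N6 are joined by a double bond, O5 and C1 by a single bond. In the phenyl member and the 3,5-difluorophenyl member alike, C8-N6 forms and C8-O5 breaks, and the ring on C8 thereby passes from O5 to N6. O5-C1 rises to a double bond, and C1-N6 drops to a single bond. The one group that is changed is the aryl group on C1: an unsubstituted phenyl ring in the phenyl member and, in the 3,5-difluorophenyl member, a ring with fluorine atoms on the two meta positions, counted from the ring carbon bound to C1. This group sits on C1, an atom that belongs to neither C8-N6 nor C8-O5 and stands next to both O5 and N6. The product of each member is a tertiary amide whose nitrogen N6 bears the methyl group, the phenyl ring through C8, and the carbonyl carbon C1, with that member's aryl group on C1.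

Electronic energy and the level B3LYP-D3(BJ)/def2-SVP apply to every barrier here; both media use one set of geometries, optimised in the gas phase; either member's barrier starts from the reactant at its lowest located minimum; gaps of 1.0 kcal/mol or less are left uncalled. In the gas phase the calculation gives 39.3 kcal/mol for the phenyl member and 40.3 kcal/mol for the 3,5-difluorophenyl member: 1.0 kcal/mol apart, and so too close to call. The barriers in a conductor-like polarizable continuum model of acetonitrile are 37.8 kcal/mol for the phenyl member and 38.9 kcal/mol for the 3,5-difluorophenyl member; the phenyl member's is the lower by 1.1 kcal/mol. The change from the gas phase to the conductor-like model of acetonitrile moves the phenyl member's barrier by -1.5 kcal/mol and the 3,5-difluorophenyl member's by -1.4 kcal/mol; taken as the 3,5-difluorophenyl member's barrier less the phenyl member's, the gap is +1.0 kcal/mol in the gas phase and +1.1 kcal/mol in the conductor-like model of acetonitrile, a move of 0.1 kcal/mol. Across 178 counted pairs of 132 reactions in this class, the median size of a barrier's move is 2.1 kcal/mol, that of a gap's move 0.7 kcal/mol; 1.6 kcal/mol or less is the move of eight gaps in ten; 99 of the pairs have a gap that is called in the gas phase: in the conductor-like model of acetonitrile the order is kept in 77 of these, turned round in none and too close to call in 22; this pair is one of those counted. With a further pair of the class in view, carry the gap over from the gas phase to the conductor-like model of acetonitrile unchanged and allow 1.6 kcal/mol, which covers eight cases of ten; against a gap's 0.7 kcal/mol, a barrier's own median move is 2.1 kcal/mol: twice as much or more; the 1.6 kcal/mol comes from the spread of the gaps' moves and says nothing of the error of the continuum model. The gap of this pair moves by 0.1 kcal/mol, which lies within the 1.6 kcal/mol that covers eight cases of ten; and an order that cannot be called in the gas phase is called in the conductor-like model of acetonitrile: the lower barrier is the phenyl member's.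

How often such an estimate holds was counted on some computed cases of the class; for further cases it may hold less often.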